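`COc1cccc[c:6]1-[c:2]1[n:1][o:3][c:8](=O)[o:9]1>>COc1cccc[c:6]1[N:1]=[C:2]=[O:9].O=[C:8]=[O:3]`

`O=[c:8]1[o:3][n:1][c:2](-[c:6]2ccccn2)[o:9]1>>O=[C:8]=[O:3].c1cc[c:6]([N:1]=[C:2]=[O:9])nc1`

As drawn, from left to right, either reaction is a loss of carbon dioxide from a dioxazolone to an isocyanate (the Lossen type).

One thing differs between the two structures: the ring attached to C2. The 2-methoxyphenyl member carries a benzene ring with a methoxy group, and the 2-pyridyl member carries a pyridine ring. Each reactant contains a dioxazolone, a five-membered ring of two carbons, two oxygens and one nitrogen, with a carbonyl oxygen outside the ring. Reading round that ring, C2 is double-bonded to N1, N1 is bonded to O3, O3 to C8, C8 to O9, and O9 back to C2. C8 is the carbonyl carbon.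

The bond changes are the same in both members. C6-C2 breaks and C6-N1 forms, which puts the varied ring on nitrogen. N1-O3 breaks and C8-O9 breaks, which opens the dioxazolone in two places. C2-O9 rises to a double bond, and O3-C8 rises to a double bond.

The varied ring is bonded to C2 through C6, so its own attachment atom is a reacting atom. In the 2-methoxyphenyl member, the methoxy group stands on the ring carbon next to C6. In the 2-pyridyl member, the ring nitrogen stands next to C6. The products are carbon dioxide, made of C8, O3 and the carbonyl oxygen, and an isocyanate, with N1, C2 and O9 in a row and the varied ring on N1.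

The geometries come from B3LYP-D3(BJ)/def2-SVP for both levels; every barrier below is an electronic energy in the gas phase; gaps of 1.0 kcal/mol or less are left uncalled; both members' barriers are counted from the reactant at its lowest located minimum.

At B3LYP-D3(BJ)/def2-SVP the barrier is 39.2 kcal/mol for the 2-methoxyphenyl member and 41.5 kcal/mol for the 2-pyridyl member; between the two lies a gap of 2.3 kcal/mol, the 2-methoxyphenyl member being the lower.

The 2-methoxyphenyl member's barrier stands at 42.3 kcal/mol and the 2-pyridyl member's at 44.8 kcal/mol at ωB97M-V/def2-TZVP: the two lie 2.5 kcal/mol apart, and the 2-methoxyphenyl member has the lower barrier.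

Going from B3LYP-D3(BJ)/def2-SVP to ωB97M-V/def2-TZVP, the barrier of the 2-methoxyphenyl member moves by +3.1 kcal/mol, that of the 2-pyridyl member by +3.3 kcal/mol; taken as the 2-pyridyl member's barrier less the 2-methoxyphenyl member's, the gap is +2.3 kcal/mol at B3LYP-D3(BJ)/def2-SVP and +2.5 kcal/mol at ωB97M-V/def2-TZVP, a move of 0.2 kcal/mol.

Taking the counted pairs of the class together, 269 pairs of 190 reactions, barriers move by 3.3 kcal/mol in the median, gaps by 0.3 kcal/mol, each taken without its sign; in eight of ten pairs the gap moves by 0.7 kcal/mol at most; 63 of the pairs have a gap that is called at B3LYP-D3(BJ)/def2-SVP: at ωB97M-V/def2-TZVP the order is kept in 34 of these, turned round in 1 and too close to call in 28; this pair is among those counted.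

When a further pair of the class is taken up, the gap at ωB97M-V/def2-TZVP is estimated as the gap at B3LYP-D3(BJ)/def2-SVP, plus or minus 0.7 kcal/mol in eight cases of ten; the barriers themselves move at least twice as far: 3.3 kcal/mol in the median against 0.3 kcal/mol; these numbers are on the change of level alone, not on how true either level is.

This pair's gap moves by 0.2 kcal/mol, within the allowance of 0.7 kcal/mol; and the order stands: the lower barrier is the 2-methoxyphenyl member's at B3LYP-D3(BJ)/def2-SVP and at ωB97M-V/def2-TZVP.

How often such an estimate holds was counted on some computed cases of the class; for further cases it may hold less often.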